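`CC(C)(C)[N+:2](=[CH2:7])[O-:3].C[C:8]#[CH:6]>>CC(C)(C)[N:2]1[CH2:7][C:8](C)=[CH:6][O:3]1`

`CC(C)(C)[N+:2](=[CH2:7])[O-:3].CS[C:8]#[CH:6]>>CS[C:8]1=[CH:6][O:3][N:2](C(C)(C)C)[CH2:7]1`

The two reactions shown share their class: either one, taken from left to right as drawn, is a 1,3-dipolar cycloaddition of a nitrone to an alkyne.

In the methyl member and the methylthio member alike, the left-hand side holds the same nitrone: C7 is double-bonded to N2, N2 carries a tert-butyl group and O3, and the formal charges are positive on N2 and negative on O3. Beside it stands a terminal alkyne, whose triple bond joins C8 to C6, with a hydrogen on C6. The right-hand side of each member is one uncharged molecule, a ring of five atoms running N2, C7, C8, C6, O3 and closing back on N2. Two new bonds stand there that the left-hand side lacks: C7-C8 forms, and O3-C6 forms. The double bond C7-N2 drops to a single bond, and the triple bond C8-C6 drops to a double bond. One group is changed from one member to the other. In the methyl member a methyl group stands on C8; in the methylthio member a methylthio group stands on C8, attached through its sulfur. On the left-hand side that group is on an alkyne carbon whose bonds change. On the right-hand side it is on the same atom, a ring carbon bonded to C7 by a single bond and to C6 by a double bond.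

Structures are not part of the comparison: reactants and products are the gas-phase ones in both media; only the medium changes; the reaction energies stay electronic and at B3LYP-D3(BJ)/def2-SVP; lower means further towards the negative; at 1.0 kcal/mol or less apart, two reaction energies are too close to call; for both members the reaction energy is taken between the separate, relaxed molecules of the two sides, right-hand side less left-hand side.

Taken in the gas phase, the reaction energy is -47.1 kcal/mol in the methyl member's case and -49.7 kcal/mol in the methylthio member's; the difference comes to 2.6 kcal/mol, and the lower value belongs to the methylthio member.

For the reaction energy in a conductor-like polarizable continuum model of toluene the calculation returns -44.3 kcal/mol for the methyl member and -47.1 kcal/mol for the methylthio member: a difference of 2.8 kcal/mol, and the methylthio member lies lower.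

The difference, the methylthio member's reaction energy less the methyl member's, is itself a reaction energy: that of a formal exchange, the methylthio member's reaction run forwards and the methyl member's run backwards.

Between the gas phase and the conductor-like model of toluene the shifts in reaction energy are +2.8 kcal/mol for the methyl member, +2.6 kcal/mol for the methylthio member; that takes the difference from -2.6 kcal/mol to -2.8 kcal/mol: a change of 0.2 kcal/mol.

For this class the count runs over 301 pairs, which draw on 307 reactions: this change of medium shifts a reaction energy by 2.9 kcal/mol and the difference within a pair by 0.2 kcal/mol, median sizes; in eight pairs out of ten the difference changes by at most 0.5 kcal/mol; a lower member can be named in the gas phase in 193 pairs: in the conductor-like model of toluene the same member is lower in 183, the other in none, and the call is too close in 10; this pair was itself counted.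

If the pair is a new one of this class, carry the difference in the gas phase over unchanged; eight times out of ten the difference in the conductor-like model of toluene lies within 0.5 kcal/mol of that; the lower member stays the lower in 183 of 193 pairs that can be ranked; one reaction energy alone shifts by 2.9 kcal/mol in the median, at least double the 0.2 kcal/mol of a difference; agreement between the two settings is counted; the accuracy of the continuum model is a separate matter.

For this pair the rule is off by 0.2 kcal/mol, a miss within the 0.5 kcal/mol that covers eight pairs in ten; in the gas phase as in the conductor-like model of toluene, the lower reaction energy belongs to the methylthio member.

How often such an estimate holds was counted on some computed cases of the class; for further cases it may hold less often.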